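Start at the reactant end of the path, where every bond is still as drawn on the left. The reaction, with labels on the reacting atoms, is `C[C:8]([CH3:3])=[CH:6][N-:2][N+:7]#[C:10]c1ccncc1>>C[C:8](=[CH2:3])/[CH:6]=[N:2]\[N:7]=[CH:10]\c1ccncc1`. Read the left side along the chain. C10 is the nitrile carbon: it carries the pyridine ring and is triple-bonded to N7, which bears the formal positive charge. N7 is bonded to N2, which bears the formal negative charge. N2 is joined to C6, and C6 is double-bonded to C8. C8 carries two methyl groups, and one of these, C3, holds the hydrogen H3.

The step drawn here, read from left to right, is a [1,6] shift of hydrogen from a methyl group, cis to the dipole on the far carbon of the vinyl group, to the nitrile carbon of an N-vinyl nitrile imine, giving an azine. This shift is one of two rival steps of this nitrile imine, and this calculation does not show it to beat the other, ring closure to a 4H-pyrazole.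

Counting along the chain from C3 through C8, C6, N2 and N7 to C10 gives six atoms, and H3 goes from one end of that chain to the other. As drawn, H3-C10 forms and H3-C3 breaks. The chain changes as well: C3-C8 rises to a double bond, C6-N2 rises to a double bond, C8-C6 drops to a single bond, and N7-C10 is drawn triple on the left and double on the right. On the right, C3 is a methylene end on C8, the other methyl group on C8 is untouched, and C10 holds the former H3 and the pyridine ring. Both formal charges are gone from the right side.

A chemist planning around this step wants two things from the calculation: where the top of the climb lies and how high it is. For the figures, here the level is B3LYP-D3(BJ)/def2-SVP in the gas phase, energies are told in electronic energy and a barrier is measured from the minimum at the reactant end of the path, save where something else is named. For the bonds, the charges are IAO charges and the bond orders are of Wiberg's kind, in the IAO basis.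

Now look at H3 and at its two carbons, C3 and C10. The point at 49% of the stretch of the path in which the bonds change has an electronic energy at B3LYP-D3(BJ)/def2-SVP in the gas phase of 22.0 kcal/mol above the minimum at the reactant end of the path, with 1.43 Å for H3-C10 (bond order 0.37), 1.30 Å for H3-C3 (0.56).

Where does the transition state lie? The transition state comes at 51% of the stretch of the path in which the bonds change. Judged by how far the bond changes have come at the transition state, 47% on average (under 40% early, over 60% late), the transition state is central; the per cent of the stretch says where it lies on the way, which is another measure. Along the path the bonds change in one stage.

How high is the climb? The step has a barrier that comes to 22.3 kcal/mol in electronic energy above the minimum at the reactant end of the path at B3LYP-D3(BJ)/def2-SVP in the gas phase. Right beside it stands a barrier that comes to 22.7 kcal/mol in electronic energy above the minimum at the reactant end of the path at ωB97M-V/def2-TZVP//B3LYP-D3(BJ)/def2-SVP in the gas phase.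

Back to H3-C10 and H3-C3, now on the product side of the transition state. The point at 98% of the stretch of the path in which the bonds change has an electronic energy at B3LYP-D3(BJ)/def2-SVP in the gas phase of 5.6 kcal/mol above the minimum at the reactant end of the path, with 1.10 Å for H3-C10 (bond order 0.87), 2.00 Å for H3-C3 (0.04).

From the point at 98% of that stretch the energy has 29.0 kcal/mol yet to fall to the minimum at the product end of the path. The step has a reaction energy that comes to -23.4 kcal/mol in electronic energy between the minima at the two ends of the path at B3LYP-D3(BJ)/def2-SVP in the gas phase.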